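A: Start from the drawing, `CO[C:1]([O:7][C@@H:9](C1CC1)[CH:6]=[CH2:8])=[CH2:4]`. C1 carries a methoxy group, the methylene end C4 and the oxygen O7. O7 is bonded to C9, and C9 bears a cyclopropyl ring and the vinyl group made of C6 and C8.

B: And which bonds have to change to reach `CO[C:1](=[O:7])[CH2:4][CH2:8]/[CH:6]=[CH:9]/C1CC1`?

A: C4-C8 forms and O7-C9 breaks. C1-O7 rises to a double bond and C4-C1 drops to a single bond. On the allyl side C9-C6 rises to a double bond and C6-C8 drops to a single bond. The reacting atoms form a ring of six atoms at the transition state, in the boat shape.

B: What would one expect for the height, reading the structures alone?

A: The forecaster reasoned that the methoxy group on C1 should ease the reorganisation compared with a plain vinyl ether. It thought the cyclopropyl group on C9 would help the carbon-oxygen bond to loosen. The boat shape was expected to cost extra energy against the alternative shape.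

B: And for the reaction energy?

A: The forecaster expected a strongly downhill step, since an ester carbonyl would replace the ketene acetal double bond. It reasoned that a weak carbon-oxygen single bond would be exchanged for a carbon-carbon single bond, and that an internal trans alkene next to the small ring should beat a terminal one.

B: Fix the convention before any value.

A: Here barriers are counted from the reactant at its lowest located minimum; unless something else is named they are given in electronic energy, in the gas phase, at ωB97M-V/def2-TZVP//B3LYP-D3(BJ)/def2-SVP. The saddle point stands as a 24.9 kcal/mol barrier in electronic energy above the reactant at its lowest located minimum at ωB97M-V/def2-TZVP//B3LYP-D3(BJ)/def2-SVP in the gas phase.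

B: Against the blind estimate?

A: The blind forecast of 29.0 kcal/mol for the barrier in electronic energy above the reactant at its lowest located minimum at ωB97M-V/def2-TZVP//B3LYP-D3(BJ)/def2-SVP in the gas phase lies 4.1 kcal/mol over the calculated value. On the energy between the two sides, the blind forecast of -27.0 kcal/mol for the reaction energy in electronic energy between the separate, relaxed molecules of the two sides at ωB97M-V/def2-TZVP//B3LYP-D3(BJ)/def2-SVP in the gas phase lies 9.8 kcal/mol over the calculated value.

B: Now walk through the kinds of energy.

A: With vibrations included, going from electronic energy to electronic energy with zero-point energy at B3LYP-D3(BJ)/def2-SVP in the gas phase lowers the barrier, counted from the reactant at its lowest located minimum, by 1.6 kcal/mol. As for the enthalpy, going from electronic energy to enthalpy at B3LYP-D3(BJ)/def2-SVP in the gas phase lowers the barrier, counted from the reactant at its lowest located minimum, by 1.7 kcal/mol. For the harmonic free energy the calculation yields a 23.8 kcal/mol barrier in free energy (harmonic, 1 atm) above the reactant at its lowest located minimum at ωB97M-V/def2-TZVP//B3LYP-D3(BJ)/def2-SVP in the gas phase.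

B: What about the soft vibrations?

A: Treated after Grimme, going from electronic energy to free energy (low modes after Grimme, 1 atm) at B3LYP-D3(BJ)/def2-SVP in the gas phase lowers the barrier, counted from the reactant at its lowest located minimum, by 1.4 kcal/mol.

B: And the standard state?

A: The standard state of a dissolved species is a fixed molar concentration in place of a fixed gas pressure. Quoted that way, the same saddle point comes out as a 23.5 kcal/mol barrier in free energy (low modes after Grimme, 1 M) above the reactant at its lowest located minimum at ωB97M-V/def2-TZVP//B3LYP-D3(BJ)/def2-SVP in the gas phase.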